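What sits at the sulfur atom of this reactant? Read the drawing, `CC[S@+:9]([CH2:2][CH3:7])[CH-:1]c1ccccc1>>[CH2:7]=[CH2:2].CC[S:9][CH2:1]c1ccccc1`, and you find S9 with a positive formal charge and two ethyl groups on it, one of them labelled C2 and C7. Right beside S9 stands C1, a carbon with a negative formal charge, and C1 bears a phenyl group. As drawn, from left to right, this step is an alpha',beta elimination of a free sulfonium ylide over five centres, the ylide carbon taking the beta hydrogen, giving an alkene and a sulfide. Which molecules do you have on each side? On the left there is one, the ylide `CC[S+:9]([CH-:1]c1ccccc1)[CH2:2][CH3:7]`. On the right there are two: ethene, `[CH2:7]=[CH2:2]`, and the sulfide `CC[S:9][CH2:1]c1ccccc1`, where S9 bears the unlabelled ethyl group and a benzyl group. Where is the beta hydrogen in the drawing? It is H7, on the methyl end C7 of the labelled ethyl group. Which bond is new on the product side? H7-C1 forms, and C1 ends as a methylene carbon between S9 and the phenyl group. Which bonds are gone? H7-C7 breaks, and C2-S9 breaks as well. What becomes of C7 and C2? C7-C2 rises to a double bond, and these two carbons are the ethene. And the formal charges? Neither S9 nor C1 carries one on the right.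

A reaction energy here is the product side's energy less the reactant side's, taken between the separate, relaxed molecules of the two sides; throughout this class one molecule becomes two; energies, geometries and harmonic frequencies alike come from B3LYP-D3(BJ)/def2-SVP, gas phase. This step's reaction energy: -20.7 kcal/mol in electronic energy, -22.1 kcal/mol with zero-point energy; the correction is -1.4 kcal/mol. The correction is a change in zero-point energy, the energy that every vibration keeps even at absolute zero: one molecule ends as two, so some vibrations have turned into free motion, and the product side holds less zero-point energy. Over 8,144 computed steps of every class in which one molecule becomes two (up to 24 non-hydrogen atoms), around a median of -3.8 kcal/mol, four in five of the corrections lie from -5.0 kcal/mol to -2.4 kcal/mol; where no class is known, take 3.8 kcal/mol off the electronic reaction energy and keep a margin of 1.4 kcal/mol. The 50 steps counted for this class have their median correction at -1.2 kcal/mol, and four in five of the corrections lie between -1.7 kcal/mol and -1.0 kcal/mol; this step's own correction lies inside that range. The class's rule gives a further step's reaction energy with zero-point energy as its electronic reaction energy less 1.2 kcal/mol, give or take 0.5 kcal/mol, that range's farthest reach from its median; neither margin says how accurate a reaction energy is at this level: each measures the spread of the correction. The coarser rule, worked on this step, gives -24.5 kcal/mol where the calculation has -22.1 kcal/mol: 2.4 kcal/mol apart, outside the coarser rule's margin of 1.4 kcal/mol. By the class's median, -20.7 kcal/mol less 1.2 kcal/mol, the estimate for this step is -21.9 kcal/mol: a gap of 0.2 kcal/mol to the computed -22.1 kcal/mol, inside the class's margin of 0.5 kcal/mol; the nearer estimate is the class's.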